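I start from the step as drawn: `CC=[C:2]=[O:9].C[C:6](F)=[C:4]=O>>C/C=[C:2]1/[O:9][C:4](=O)[C@:6]1(C)F`. C6-C2 has to form, and so does C4-O9. C6-C4 drops to a single bond. C2-O9 drops to a single bond. I check the labels once more. C2 and O9 are the ketene carbon and oxygen of `CC=[C:2]=[O:9]`. C6 and C4 are the two ketene carbons of `C[C:6](F)=[C:4]=O`, and C6 carries the methyl group and the fluorine. The product ring holds four atoms: C2, O9, C4 and C6. C4 keeps its own oxygen as a carbonyl group. The other double bond of C2 stays and ends up outside the ring. As drawn, from left to right, this step is a [2+2] cycloaddition of two ketenes to a 4-alkylidene beta-lactone (the diketene type).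

Now the calculation. The saddle point and the minima on both sides were optimised at B3LYP-D3(BJ)/def2-SVP. Every other level here is a single point on those geometries, so I keep those structures fixed and change only the level. Two things are open. How high is the barrier to this ring? How much does that number differ from level to level? I settle the second question first. Barriers are counted from the separated molecules; unless something else is named they are given in electronic energy, in the gas phase, at B3LYP-D3(BJ)/def2-SVP.

What does the move to B3LYP/6-31G(d) do to the barrier? In electronic energy in the gas phase, the change from B3LYP-D3(BJ)/def2-SVP to B3LYP/6-31G(d)//B3LYP-D3(BJ)/def2-SVP raises the barrier, counted from the separated molecules, by 3.8 kcal/mol. And what does the move to M06-2X/def2-TZVP do to it? In electronic energy in the gas phase, the change from B3LYP-D3(BJ)/def2-SVP to M06-2X/def2-TZVP//B3LYP-D3(BJ)/def2-SVP raises the barrier, counted from the separated molecules, by 4.6 kcal/mol.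

Now I go back to my first question and take the barriers themselves, beginning with the level of the geometry and keeping the same order after it. With the saddle point and the minima on both sides kept as optimised at B3LYP-D3(BJ)/def2-SVP, the barrier in electronic energy above the separated molecules in the gas phase comes to 14.4 kcal/mol at B3LYP-D3(BJ)/def2-SVP, 18.1 kcal/mol at B3LYP/6-31G(d) and 18.9 kcal/mol at M06-2X/def2-TZVP.

That leaves the other end of the step. How does the product stand against the two separate starting molecules? I take the levels in the same order again. The calculation arrives at a reaction energy in electronic energy between the separate, relaxed molecules of the two sides at B3LYP-D3(BJ)/def2-SVP in the gas phase that comes to -41.5 kcal/mol. Next comes a reaction energy in electronic energy between the separate, relaxed molecules of the two sides at B3LYP/6-31G(d)//B3LYP-D3(BJ)/def2-SVP in the gas phase that comes to -38.7 kcal/mol. I close with a reaction energy in electronic energy between the separate, relaxed molecules of the two sides at M06-2X/def2-TZVP//B3LYP-D3(BJ)/def2-SVP in the gas phase that comes to -40.9 kcal/mol.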